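What happens to this sulfur ring when it opens, and how high is the climb?

Start with the drawing, `C[C:9]1(C)[S:8][CH:2]=[CH:6][CH:3]=[C:1]1c1cccc(Cl)c1>>C[C:9](C)=[C:1](c1cccc(Cl)c1)/[CH:3]=[CH:6]\[CH:2]=[S:8]`. C9 is the saturated ring carbon; it carries two methyl groups and is bonded to S8 and C1. C1 carries the chlorinated phenyl ring. C2 sits on the other side of S8 and carries a hydrogen. The ring as drawn has six atoms.

As drawn, from left to right, this step is a six-electron ring opening of a 2H-thiopyran, in which the bond from sulfur to the saturated ring carbon breaks, to an open-chain thiocarbonyl compound with a cis middle double bond.

Now read across the arrow. S8-C9 breaks, C9-C1 rises to a double bond, S8-C2 rises to a double bond and C3-C6 rises to a double bond. C1-C3 drops to a single bond and C6-C2 drops to a single bond.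

Before any calculation, the forecaster reasoned that one broken bond and no new one should mean a single concerted transition state with no intermediate. The forecaster argued that a carbon-sulfur double bond would be a poor replacement for a carbon-sulfur single bond plus a carbon-carbon double bond, a mistaken tally, since no carbon-carbon double bond is lost overall and the net trade is a carbon-sulfur σ bond for a carbon-sulfur π bond. It expected the open chain to lie higher in energy than the ring. The forecaster concluded that the transition state should then be late and close to the open chain. The forecaster thought that the two methyl groups on C9 would weaken the bond to S8. It expected the aryl group on C1 to help through extended delocalization. The forecaster reasoned that the poor thiocarbonyl group being formed would work against both. The forecaster inferred its estimate of the barrier from that balance.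

Now let us follow the atoms along the path, one question at a time. For the climb along the path, unless something else is named, an energy here is an electronic energy at B3LYP-D3(BJ)/def2-SVP in the gas phase, and a barrier is counted from the minimum at the reactant end of the path. Bond orders are Wiberg bond orders in the IAO basis.

The bond to watch is S8-C9: at 1% of the stretch of the path in which the bonds change the electronic energy at B3LYP-D3(BJ)/def2-SVP in the gas phase is 7.1 kcal/mol above the minimum at the reactant end of the path, with S8-C9 at 1.97 Å (bond order 0.89).

How many stages does the path run in? The blind forecast that the path would run in one stage holds: the path runs in one stage.

Where does the transition state lie? The transition state comes at 64% of the stretch of the path in which the bonds change. The blind forecast that the transition state would be late holds: judged by how far the bond change has come at the transition state, 73% (under 40% early, over 60% late), the transition state is late; the per cent of the stretch says where it lies on the way, which is another measure.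

At which point does S8-C9 reach its midpoint? S8-C9 is half changed at 47% of the stretch of the path in which the bonds change.

How high is the climb? The calculation gives a barrier in electronic energy above the minimum at the reactant end of the path at ωB97M-V/def2-TZVP//B3LYP-D3(BJ)/def2-SVP in the gas phase that comes to 30.7 kcal/mol. Beside it stands a barrier in electronic energy above the minimum at the reactant end of the path at B3LYP-D3(BJ)/def2-SVP in the gas phase that comes to 22.6 kcal/mol. The blind forecast of 28.0 kcal/mol for the barrier in electronic energy above the minimum at the reactant end of the path at B3LYP-D3(BJ)/def2-SVP in the gas phase came out 5.4 kcal/mol too high.

Return now to S8-C9: at 99% of the stretch of the path in which the bonds change the electronic energy at B3LYP-D3(BJ)/def2-SVP in the gas phase is 20.9 kcal/mol above the minimum at the reactant end of the path, with S8-C9 at 2.99 Å (bond order 0.08).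

At 99% of that stretch the path is not yet at its end: the energy there lies 2.3 kcal/mol above the minimum at the product end of the path. The step carries an 18.6 kcal/mol reaction energy in electronic energy between the minima at the two ends of the path at B3LYP-D3(BJ)/def2-SVP in the gas phase.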